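In `COC(OC)[C:1]1=[C:8](C)[CH2:2][S:4](=O)(=O)[CH2:9]1>>COC(OC)[C:1]([C:8](C)=[CH2:2])=[CH2:9].O=[S:4]=O` the bonds to be broken are C2-S4 and C9-S4, and the bonds to be made are the double bonds C2-C8 and C1-C9, at the expense of the double bond C8-C1. As drawn, from left to right, this step is a cheletropic loss of sulfur dioxide from a 3-sulfolene to a diene. The reactant is a ring of five atoms: S4, C2, C8, C1 and C9 in that order, with C9 closing back onto S4. S4 carries two oxygens by double bonds, and its two carbon neighbours are C2 and C9. Both of these carbons are methylene groups, each with two hydrogens. The one carbon-carbon double bond of the ring joins C8 and C1, the two ring atoms that have no bond to S4. The substituents on this double bond differ, so the two methylene groups are distinct as drawn. C8 bears a methyl group and is the neighbour of C2. C1 bears a dimethoxymethyl group, a carbon with one hydrogen and two methoxy groups, and is the neighbour of C9. Both substituents stay attached, and they reach the product as they stand in the reactant. From left to right, C2-S4 breaks and C9-S4 breaks, so S4 leaves with its two oxygens as sulfur dioxide and the ring is gone. C2-C8 rises to a double bond. C1-C9 rises to a double bond. C8-C1 drops to a single bond. The carbon product is an open chain of four carbons, C2, C8, C1 and C9, with a double bond at each end. C2 and C9 are now terminal methylene groups, while C8 with its methyl group and C1 with its dimethoxymethyl group take the two inner positions. The two sulfur-oxygen double bonds are drawn alike on both sides of the arrow, and every hydrogen stays on its carbon. One molecule gives two: the diene and sulfur dioxide. Where on the path between these two ends does the saddle point lie, measured by C2-S4 and C9-S4? At B3LYP-D3(BJ)/def2-SVP in the gas phase: electronic energies, counted from the minimum at the reactant end of the path; a bond's progress is the share made of its change in Wiberg bond order between the path's two ends. This step's barrier is 19.6 kcal/mol and its reaction energy +1.3 kcal/mol. At the saddle point C2-S4 measures 2.13 Å (bond order 0.46) and C9-S4 measures 2.45 Å (bond order 0.29). The 408 steps of its class, computed alike, have a median of 54% for how far the two breaking bonds have come at the saddle point, and eight of ten lie between 50% and 58%; here it is 52% on the mean: this step lies inside that span. Halved at the median of their reaction energies, +1.1 kcal/mol, these steps show a median of 54% at the saddle points of the half with the lower reaction energies and of 55% in the other half: in this class the two halves do not part clearly; this step is of the half with the higher reaction energies. Three classes, computed alike and ordered by their median reaction energies, each with that median and, behind it, the median of how far the bonds have come at its saddle points: a 1,3-dipolar cycloaddition of an azomethine ylide to an alkene, 258 steps: -43.0 kcal/mol, 27%; a four-electron ring opening of a 2H-oxete, 209 steps: -27.6 kcal/mol, 48%; this step's class, 408 steps: +1.1 kcal/mol, 54%. This step's barrier is better taken from ωB97M-V/def2-TZVP, which on the same geometries gives 34.1 kcal/mol. For steps of this kind ωB97M-V/def2-TZVP puts the reaction energy about 13 kcal/mol higher than B3LYP-D3(BJ)/def2-SVP does, which would make it about +14 kcal/mol for this step. At ωB97M-V/def2-TZVP the median reaction energy for this step's class would be about +14 kcal/mol in place of +1.1 kcal/mol. At ωB97M-V/def2-TZVP the median reaction energy for the 1,3-dipolar cycloaddition of an azomethine ylide to an alkene would be about -52 kcal/mol in place of -43.0 kcal/mol.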